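For the step `FC(F)(F)c1cccc(/[N:6]=[CH:1]/[CH:4]=[CH:7]\[CH3:8])c1>>FC(F)(F)c1cccc([NH:6]/[CH:1]=[CH:4]\[CH:7]=[CH2:8])c1`, how high is the barrier at each level of theory, and how far do the numbers differ from level to level on one set of geometries?

The bond H8-N6 has to form and the bond H8-C8 has to break. Between these two atoms runs the chain N6, C1, C4, C7, C8, and its drawn bonds change along with them: C1-N6 drops to a single bond, C4-C1 rises to a double bond, C7-C4 drops to a single bond and C8-C7 rises to a double bond. C8 starts as a methyl carbon and ends as the methylene end of a new diene. N6 starts as the imine nitrogen and ends bearing the former H8. The benzene ring with its trifluoromethyl group stays on N6 as drawn. As drawn, from left to right, this step is a [1,5] sigmatropic shift of hydrogen from a methyl group, cis to the imine carbon and facing the lone pair of nitrogen, to the nitrogen of a 1-azadiene, giving a dienamine.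

The saddle point and the minima on both sides were optimised at B3LYP-D3(BJ)/def2-SVP, and every other level is a single point on those geometries. For the energies below, here the level is B3LYP-D3(BJ)/def2-SVP in the gas phase, energies are told in electronic energy and a barrier is measured from the reactant at its lowest located minimum, save where something else is named. Three things are open. How high is the barrier at each level? What reaction energy does each level give? How far does each barrier stand from the one at the geometry's own level?

Take the barrier. The geometry's own level gives a 25.2 kcal/mol barrier above the reactant at its lowest located minimum, in electronic energy at B3LYP-D3(BJ)/def2-SVP in the gas phase. The first single point brings a 29.1 kcal/mol barrier above the reactant at its lowest located minimum, in electronic energy at B3LYP-D3(BJ)/6-31G(d)//B3LYP-D3(BJ)/def2-SVP in the gas phase. Next comes a 23.3 kcal/mol barrier above the reactant at its lowest located minimum, in electronic energy at PBE0-D3(BJ)/def2-SVP//B3LYP-D3(BJ)/def2-SVP in the gas phase. Three single points remain, each with its own basis set. The first of them yields a 30.0 kcal/mol barrier above the reactant at its lowest located minimum, in electronic energy at M06-2X/6-31G(d)//B3LYP-D3(BJ)/def2-SVP in the gas phase. The second yields a 27.9 kcal/mol barrier above the reactant at its lowest located minimum, in electronic energy at M06-2X/6-311+G(d,p)//B3LYP-D3(BJ)/def2-SVP in the gas phase. The third yields a 27.9 kcal/mol barrier above the reactant at its lowest located minimum, in electronic energy at M06-2X/def2-TZVP//B3LYP-D3(BJ)/def2-SVP in the gas phase.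

Now the reaction energy, with the levels in the same order. The geometry's own level returns a reaction energy that comes to -0.8 kcal/mol between the reactant and the product, each at its lowest located minimum, in electronic energy at B3LYP-D3(BJ)/def2-SVP in the gas phase. The first single point brings a reaction energy that comes to 4.1 kcal/mol between the reactant and the product, each at its lowest located minimum, in electronic energy at B3LYP-D3(BJ)/6-31G(d)//B3LYP-D3(BJ)/def2-SVP in the gas phase. Next comes a reaction energy that comes to -1.4 kcal/mol between the reactant and the product, each at its lowest located minimum, in electronic energy at PBE0-D3(BJ)/def2-SVP//B3LYP-D3(BJ)/def2-SVP in the gas phase. The remaining three give, in turn, a reaction energy that comes to 3.3 kcal/mol between the reactant and the product, each at its lowest located minimum, in electronic energy at M06-2X/6-31G(d)//B3LYP-D3(BJ)/def2-SVP in the gas phase, then a reaction energy that comes to -0.4 kcal/mol between the reactant and the product, each at its lowest located minimum, in electronic energy at M06-2X/6-311+G(d,p)//B3LYP-D3(BJ)/def2-SVP in the gas phase, and then a reaction energy that comes to -1.2 kcal/mol between the reactant and the product, each at its lowest located minimum, in electronic energy at M06-2X/def2-TZVP//B3LYP-D3(BJ)/def2-SVP in the gas phase.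

That leaves the distance of each barrier from the reference. For the first single point, with B3LYP-D3(BJ)/def2-SVP as the reference, B3LYP-D3(BJ)/6-31G(d)//B3LYP-D3(BJ)/def2-SVP gives a barrier, counted from the reactant at its lowest located minimum, that is 3.9 kcal/mol higher, in electronic energy in the gas phase. For the next one, with B3LYP-D3(BJ)/def2-SVP as the reference, PBE0-D3(BJ)/def2-SVP//B3LYP-D3(BJ)/def2-SVP gives a barrier, counted from the reactant at its lowest located minimum, that is 1.9 kcal/mol lower, in electronic energy in the gas phase. For the first of the remaining three, with B3LYP-D3(BJ)/def2-SVP as the reference, M06-2X/6-31G(d)//B3LYP-D3(BJ)/def2-SVP gives a barrier, counted from the reactant at its lowest located minimum, that is 4.8 kcal/mol higher, in electronic energy in the gas phase. Then, with B3LYP-D3(BJ)/def2-SVP as the reference, M06-2X/6-311+G(d,p)//B3LYP-D3(BJ)/def2-SVP gives a barrier, counted from the reactant at its lowest located minimum, that is 2.7 kcal/mol higher, in electronic energy in the gas phase. And for the step's barrier at the last of them, with B3LYP-D3(BJ)/def2-SVP as the reference, M06-2X/def2-TZVP//B3LYP-D3(BJ)/def2-SVP gives a barrier, counted from the reactant at its lowest located minimum, that is 2.7 kcal/mol higher, in electronic energy in the gas phase.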